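Two bonds change in `CC(C)[N+:6](N)([O-:4])[CH3:3]>>CC(C)[N:6](N)[O:4][CH3:3]`. C3-O4 forms. C3-N6 breaks. The steps classed with this one are steps that start from one molecule, taken from a public data set and computed anew; they share one pattern of bonds with it: a carbon-oxygen bond forms and a carbon-nitrogen bond breaks. Membership goes by the changing bonds and by which of them share an atom, not by what else the molecule bears; the largest member has 10 non-hydrogen atoms.

The reactant is built around one nitrogen, N6, which carries a formal positive charge and has four neighbours: the central carbon of an isopropyl group, an amino nitrogen, the methyl carbon C3 and the oxygen O4. O4 carries a formal negative charge, and N6 is its one neighbour. C3 has three hydrogens, and N6 is its one other neighbour. O4 and C3 both stand on N6, with that nitrogen between them. The two changing bonds share C3, the atom that changes partners: the methyl group passes from nitrogen to oxygen within the one molecule. The isopropyl and amino groups stand on N6, the atom that gives up the methyl group. In the product, the new C3-O4 bond makes O4 a methoxy oxygen bonded to C3 and N6, and N6 now has three neighbours. Both formal charges are gone, and the product carries no charge at any atom.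

Both barriers are electronic energies in the gas phase, counted from the minimum at the reactant end of the path, on geometries from B3LYP-D3(BJ)/def2-SVP. At M06-2X/def2-TZVP this step's barrier is 63.9 kcal/mol, at ωB97M-V/def2-TZVP 61.5 kcal/mol: a move by -2.4 kcal/mol. Its class, 145 steps computed alike, has a median of -2.1 kcal/mol for that change, with eight of ten from -3.2 kcal/mol to +0.1 kcal/mol: this step lies inside that span. Here the allowance outweighs the class's median move, -2.1 kcal/mol; for a next step of this class computed alike, add the class's median to its barrier at M06-2X/def2-TZVP and allow 2.2 kcal/mol either way for the barrier at ωB97M-V/def2-TZVP: of the steps counted, eight of ten or more bear that out. Taken as it is, this step's barrier at M06-2X/def2-TZVP misses the one at ωB97M-V/def2-TZVP by 2.4 kcal/mol; once the median is added the distance is 0.3 kcal/mol (the sum: 61.8 kcal/mol): within the allowance. This step is itself among the 145 steps counted.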